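Let us put the reaction on the board exactly as drawn: `O=[N+]([O-])c1ccc([S-:5])cc1.C=C[CH2:8][Cl:1]>>C=C[CH2:8][S:5]c1ccc([N+](=O)[O-])cc1.[Cl-:1]`.

The forecaster reasoned that S5 should strike C8 from the side opposite Cl1, and that C8-Cl1 should break as S5-C8 forms. The step drawn here, read from left to right, is a bimolecular nucleophilic substitution of an alkyl halide by an anion. For the names we use from here on, partner A is `O=[N+]([O-])c1ccc([S-:5])cc1`, which bears S5, and partner B is `C=C[CH2:8][Cl:1]`, which bears Cl1 and C8. In partner A the formal negative charge stands on S5, and S5 is attached to a benzene ring that carries a nitro group at the opposite ring position. In partner B, C8 is a methylene carbon with Cl1 on one side and a vinyl group on the other. On the product side of the board we see S5-C8 as the new bond, and Cl1 leaves as chloride.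

Now let us follow the forecaster along the board. The forecaster argued that the nitro group should weaken the sulfur as a nucleophile by drawing its charge into the ring. It reasoned that a large, polarizable sulfur would still be a competent nucleophile. The forecaster expected the vinyl group next to C8 to ease the displacement through conjugation, and it expected chloride to leave readily. From these points the forecaster inferred a figure for the barrier in free energy above the separated molecules. It reasoned that a soft sulfur and a good leaving group would give a fairly symmetric transition state. The forecaster expected a stretched C8-Cl1 and a forming S5-C8, and it guessed a length for each. The forecaster judged that the weakened sulfur and the strong leaving group should balance bond breaking against bond making, so the transition state should be central.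

We turn to the calculation. Before any energy goes on the board, we note that what follows is free energy (low modes after Grimme, 1 M) at ωB97M-V/def2-TZVP on geometries from B3LYP-D3(BJ)/ma-def2-SVP (with p functions on hydrogen) in a conductor-like polarizable continuum model of acetonitrile, with each barrier counted from the separated molecules, wherever nothing else is named; the geometries were optimised in that medium too.

We begin with the orbitals of the two separate molecules. Partner A brings the HOMO of partner A at -5.4 eV at B3LYP-D3(BJ)/ma-def2-SVP (with p functions on hydrogen), and partner B brings the LUMO of partner B at -1.0 eV at B3LYP-D3(BJ)/ma-def2-SVP (with p functions on hydrogen). The reverse pairing uses the HOMO of partner B at -7.6 eV at B3LYP-D3(BJ)/ma-def2-SVP (with p functions on hydrogen) and the LUMO of partner A at -2.7 eV at B3LYP-D3(BJ)/ma-def2-SVP (with p functions on hydrogen). The gap from the HOMO of partner A to the LUMO of partner B at B3LYP-D3(BJ)/ma-def2-SVP (with p functions on hydrogen), 4.4 eV, is smaller than the gap from the HOMO of partner B to the LUMO of partner A at B3LYP-D3(BJ)/ma-def2-SVP (with p functions on hydrogen), 5.0 eV.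

What does it cost to deform each partner into its shape at the saddle point? The electronic distortion energy of partner B at B3LYP-D3(BJ)/ma-def2-SVP (with p functions on hydrogen) in a conductor-like polarizable continuum model of acetonitrile, 13.8 kcal/mol, is larger than that of partner A, 0.2 kcal/mol. Facing that cost on the board stands an electronic interaction energy of -9.3 kcal/mol between the two distorted partners at the transition state at B3LYP-D3(BJ)/ma-def2-SVP (with p functions on hydrogen) in a conductor-like polarizable continuum model of acetonitrile.

How high is the pass? We write up a barrier that comes to 4.6 kcal/mol in electronic energy above the separated molecules at B3LYP-D3(BJ)/ma-def2-SVP (with p functions on hydrogen) in a conductor-like polarizable continuum model of acetonitrile. The figure for the whole climb is a barrier that comes to 22.5 kcal/mol in free energy (low modes after Grimme, 1 M) above the separated molecules at ωB97M-V/def2-TZVP//B3LYP-D3(BJ)/ma-def2-SVP (with p functions on hydrogen) in a conductor-like polarizable continuum model of acetonitrile. The blind forecast of 17.0 kcal/mol for the barrier in free energy (low modes after Grimme, 1 M) above the separated molecules at ωB97M-V/def2-TZVP//B3LYP-D3(BJ)/ma-def2-SVP (with p functions on hydrogen) in a conductor-like polarizable continuum model of acetonitrile came out 5.5 kcal/mol too low.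

Let us sketch the rest of the profile. The path has a single stage. Between its two ends the calculation places a -15.5 kcal/mol reaction energy in free energy (low modes after Grimme, 1 M) between the separate, relaxed molecules of the two sides at ωB97M-V/def2-TZVP//B3LYP-D3(BJ)/ma-def2-SVP (with p functions on hydrogen) in a conductor-like polarizable continuum model of acetonitrile.

Now we draw the saddle point itself, taking the chlorine side of the central carbon on its own. Partner B brings a C8-Cl1 distance of 1.86 Å at the reactant end of the path, and the optimised structure has a C8-Cl1 distance of 2.36 Å at the transition state. The forecast of 2.40 Å for C8-Cl1 came out 0.04 Å too long, which counts as a hit. Over on the sulfur side we find an S5-C8 distance of 2.81 Å. The forecast of 2.50 Å for S5-C8 came out 0.31 Å too short. For scale, we write beside it an S5-C8 distance of 1.84 Å at the product end of the path. The three atoms in play make an angle S5-C8-Cl1 of 162° at the transition state.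

How far has each bond come? We need one more convention here: the charges are IAO charges and the bond orders are of Wiberg's kind, in the IAO basis, at B3LYP-D3(BJ)/ma-def2-SVP (with p functions on hydrogen). At the saddle point we read an S5-C8 bond order of 0.21 at the transition state and a C8-Cl1 bond order of 0.44. Counting along the way to the products, S5-C8 has covered 21% of the way to its product bond order, and C8-Cl1 has covered 53% of the way to its product bond order. Comparing the two, at the transition state, S5-C8 is less advanced than C8-Cl1, and along the path C8-Cl1 changes before S5-C8. Set side by side, the two bonds give a synchronicity of 0.56 at the transition state.

Charge crosses between the partners in the same structure: partner A has given up 0.25 e of charge at the transition state, and partner B has taken up 0.25 e of charge at the transition state. Then we look at the step as a whole, where the two forming and breaking bonds have made 37% of their change in bond order on average at the transition state.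

That brings us to the look of the saddle point. The blind forecast that the transition state would be central does not hold: the saddle point is early.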